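The bonds to be made in `C[Si](C)(C)[N:4]=[N+:5]=[N-:8].c1cc([C:7]#[CH:3])ccn1>>C[Si](C)(C)[n:4]1[n:5][n:8][cH:3][c:7]1-c1ccncc1` are N4-C7 and N8-C3. The step drawn here, read from left to right, is a 1,3-dipolar cycloaddition of an azide to an alkyne. The azide `C[Si](C)(C)[N:4]=[N+:5]=[N-:8]` is a chain of three nitrogen atoms, N4, N5 and N8, joined as drawn by two double bonds. N5 carries a formal positive charge and N8 a formal negative charge. N4 is bonded to a silicon atom that bears three methyl groups, and N8 is the terminal atom of the chain, with no substituent. The alkyne `[CH:3]#[C:7]c1ccncc1` is built on a pyridine ring of six atoms, one of them nitrogen. The ring carbon opposite that nitrogen is bonded to C7, and C7 is joined by a triple bond to C3, which carries one hydrogen. Two pairings of the chain ends with the alkyne carbons are conceivable, and the drawing shows the one that joins N4 to C7 and N8 to C3. In the product `C[Si](C)(C)[n:4]1[n:5][n:8][cH:3][c:7]1-c1ccncc1`, the atoms N4, N5, N8, C3 and C7 make up a ring of five atoms, drawn with no formal charges. The silicon-bearing N4 stands next to C7, the ring atom that bears the pyridine ring. N8 stands next to C3, the ring atom that bears the hydrogen, and N5 lies between N4 and N8. All barriers rest on electronic energies from B3LYP-D3(BJ)/def2-SVP; a barrier is counted from the separated molecules; no structure was relaxed in a solvent model: each such model acts on the gas-phase geometries as they are. This step has a barrier of 16.0 kcal/mol in a conductor-like polarizable continuum model of acetonitrile and one of 15.0 kcal/mol in the SMD (solvation model based on density) continuum model of acetonitrile; the shift with the change of model is -1.0 kcal/mol. In the class as counted, 465 steps, the median shift of the barrier is -1.1 kcal/mol; eight of ten lie between -1.3 kcal/mol and -0.8 kcal/mol; this step, itself counted, lies within that span. With a further step of the class in view, the class's rule gives that step's barrier in the SMD model of acetonitrile as the one in the conductor-like model of acetonitrile less 1.1 kcal/mol, the margin being 0.3 kcal/mol, the span's greatest distance from the median; the margin is as wide as the shift scatters in the class and says nothing of a model's accuracy. This step's barrier by the rule is 16.0 kcal/mol less 1.1 kcal/mol, which is 14.9 kcal/mol; computed in the SMD model of acetonitrile, the barrier is 15.0 kcal/mol; the two lie 0.1 kcal/mol apart, inside the margin; with nothing taken off the gap would be 1.0 kcal/mol.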